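On the diazo partner `CC[C:9](C(=O)OC)=[N+:2]=[N-:3]`, C9 carries an ethyl group and a methyl ester, with N2 bonded to it and N3 at the end of the chain. On the alkyne `C1COC([C:4]#[CH:7])O1`, C7 is the bare end with its hydrogen, and C4 carries a cyclic acetal. The change as drawn is `CC[C:9](C(=O)OC)=[N+:2]=[N-:3].C1COC([C:4]#[CH:7])O1>>CC[C@:9]1(C(=O)OC)[N:2]=[N:3][C:4](C2OCCO2)=[CH:7]1`. Two bonds form, C9-C7 and N3-C4. C9-N2 drops to a single bond. C7-C4, triple as drawn, is double in the product.

The step drawn here, read from left to right, is a 1,3-dipolar cycloaddition of a diazo compound to an alkyne.

The forecaster reasoned that the ester group on C9 would make the diazo carbon less nucleophilic than in a simple diazoalkane. The forecaster judged the alkyne to be essentially unactivated, since the acetal on C4 should pull only weakly. The forecaster expected mediocre orbital matching and a moderate to high barrier. The forecaster reasoned that turning the alkyne pi bond and the cumulated diazo system into two sigma bonds should be strongly downhill. It reasoned that losing conjugation between the ester and the diazo carbon should temper the release somewhat.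

The setting, unless another is named: electronic energy, ωB97M-V/def2-TZVP//B3LYP-D3(BJ)/def2-SVP, the gas phase, with a barrier measured from the complex of the two partners. The saddle point stands at a barrier of 20.9 kcal/mol above the complex of the two partners, in electronic energy at ωB97M-V/def2-TZVP//B3LYP-D3(BJ)/def2-SVP in the gas phase. The blind forecast of 22.0 kcal/mol for the barrier in electronic energy above the complex of the two partners at ωB97M-V/def2-TZVP//B3LYP-D3(BJ)/def2-SVP in the gas phase came out 1.1 kcal/mol too high, which counts as a hit.

Now for the other kinds of energy on the same saddle point. The next entry is a barrier of 20.8 kcal/mol above the complex of the two partners, in electronic energy with zero-point energy at ωB97M-V/def2-TZVP//B3LYP-D3(BJ)/def2-SVP in the gas phase. As an enthalpy, the step shows a barrier of 19.8 kcal/mol above the complex of the two partners, in enthalpy at ωB97M-V/def2-TZVP//B3LYP-D3(BJ)/def2-SVP in the gas phase. As a free energy, the climb comes to a barrier of 24.0 kcal/mol above the complex of the two partners, in free energy (harmonic, 1 atm) at ωB97M-V/def2-TZVP//B3LYP-D3(BJ)/def2-SVP in the gas phase. A different handling of the low modes gives a barrier of 22.4 kcal/mol above the complex of the two partners, in free energy (low modes after Grimme, 1 atm) at ωB97M-V/def2-TZVP//B3LYP-D3(BJ)/def2-SVP in the gas phase.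

The standard state says which pressure or concentration of each species a free energy refers to, and for a dissolved species that is a fixed molar concentration. On that footing the harmonic figure is a barrier of 24.0 kcal/mol above the complex of the two partners, in free energy (harmonic, 1 M) at ωB97M-V/def2-TZVP//B3LYP-D3(BJ)/def2-SVP in the gas phase, and the low-mode figure is a barrier of 22.4 kcal/mol above the complex of the two partners, in free energy (low modes after Grimme, 1 M) at ωB97M-V/def2-TZVP//B3LYP-D3(BJ)/def2-SVP in the gas phase.

Next, the method changes while the structures stay put. On the geometries optimised at B3LYP-D3(BJ)/def2-SVP, the saddle point's and those of the minima on both sides, the barrier in electronic energy above the complex of the two partners in the gas phase comes to 20.2 kcal/mol at B3LYP-D3(BJ)/def2-SVP, 21.5 kcal/mol at M06-2X/6-311+G(d,p), 23.2 kcal/mol at ωB97X-D/def2-TZVP and 20.9 kcal/mol at ωB97M-V/def2-TZVP. Set against the level of the geometries, going from B3LYP-D3(BJ)/def2-SVP to M06-2X/6-311+G(d,p)//B3LYP-D3(BJ)/def2-SVP, in electronic energy in the gas phase, raises the barrier, counted from the complex of the two partners, by 1.3 kcal/mol. In the same comparison, going from B3LYP-D3(BJ)/def2-SVP to ωB97X-D/def2-TZVP//B3LYP-D3(BJ)/def2-SVP, in electronic energy in the gas phase, raises the barrier, counted from the complex of the two partners, by 3.0 kcal/mol.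

Solvent comes last: at B3LYP-D3(BJ)/def2-SVP, in electronic energy, a conductor-like polarizable continuum model of acetonitrile in place of the gas phase moves the barrier, counted from the complex of the two partners, by 0.5 kcal/mol: the two values count as about the same, and at B3LYP-D3(BJ)/def2-SVP, in electronic energy, the SMD (solvation model based on density) continuum model of acetonitrile in place of the gas phase moves the barrier, counted from the complex of the two partners, by 0.9 kcal/mol: the two values count as about the same. Then the second solvent: at B3LYP-D3(BJ)/def2-SVP, in electronic energy, a conductor-like polarizable continuum model of toluene in place of the gas phase moves the barrier, counted from the complex of the two partners, by 0.2 kcal/mol: the two values count as about the same, and at B3LYP-D3(BJ)/def2-SVP, in electronic energy, the SMD (solvation model based on density) continuum model of toluene in place of the gas phase moves the barrier, counted from the complex of the two partners, by 0.7 kcal/mol: the two values count as about the same.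

That leaves where the step leads. The path has a reaction energy that comes to -40.7 kcal/mol between the minima at the two ends of the path, in electronic energy at B3LYP-D3(BJ)/def2-SVP in the gas phase. The same path has a reaction energy that comes to -46.0 kcal/mol between the minima at the two ends of the path, in electronic energy at ωB97M-V/def2-TZVP//B3LYP-D3(BJ)/def2-SVP in the gas phase. The blind forecast of -38.0 kcal/mol for the reaction energy in electronic energy between the minima at the two ends of the path at ωB97M-V/def2-TZVP//B3LYP-D3(BJ)/def2-SVP in the gas phase came out 8.0 kcal/mol too high.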